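On the left of `C[S@:1](=[O:8])[C:6]1(CC#N)CCCC[CH2:3]1>>C[S:1][OH:8].N#CC[C:6]1=[CH:3]CCCC1` stands a single molecule built on a saturated six-membered carbon ring. Ring carbon C6 carries two groups: a cyanomethyl group and a methylsulfinyl group, bound through S1, whose oxygen is O8. S1 is drawn as a stereocentre. C3, the ring neighbour of C6, is a methylene carbon, and H3 is one of its two hydrogens.

The step drawn here, read from left to right, is a sulfoxide syn elimination.

Which bonds change between these atoms? One bond forms, H3-O8, and two break, H3-C3 and C6-S1. C3-C6 rises to a double bond. The sulfur-oxygen bond, drawn double on the left, is drawn single on the right.

What stands on the right? Two molecules. One is a sulfenic acid, in which S1 bears the methyl group and O8, and O8 bears the former H3. The other is a cyclohexene with the new double bond between C3 and C6. C3 now bears one hydrogen, and C6 bears the cyanomethyl group and no sulfur.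

Both barriers count from the reactant at its lowest located minimum, at B3LYP-D3(BJ)/def2-SVP, with geometries and harmonic frequencies of that level, as an ideal gas at 298.15 K and 1 atm; in this class one molecule passes through the saddle point. The Gibbs free energy of activation is the electronic barrier plus the changes in zero-point energy and thermal enthalpy, plus the entropy term, which is minus the temperature times the change in entropy. In free energy the barrier of this step reads 21.9 kcal/mol, in electronic energy 26.4 kcal/mol: they differ by the correction, -4.5 kcal/mol. Taken alone the entropy term amounts to -0.7 kcal/mol; with one molecule, translation is kept and rotation nearly so, and what changes is vibration. Counted over 127 of the class's steps, the correction has a median of -4.1 kcal/mol; the middle four fifths reach from -5.0 kcal/mol to -3.4 kcal/mol; the step told here lies inside that range. For a further step of the class: its electronic barrier less 4.1 kcal/mol, margin 0.9 kcal/mol: enough in at least four of five counted steps. Here: 26.4 kcal/mol less 4.1 kcal/mol leaves 22.3 kcal/mol, against 21.9 kcal/mol computed: 0.4 kcal/mol apart, inside the margin. With the geometries unchanged, a better level, ωB97M-V/def2-TZVP, gives this step an electronic barrier of 38.1 kcal/mol.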